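`CC(C)(C)O[C@@H:5]([CH:6]=[CH2:9])[O:1][C:7]#[N:4]`

The bond N4-C9 forms and the bond O1-C5 breaks as the reactant `CC(C)(C)O[C@@H:5]([CH:6]=[CH2:9])[O:1][C:7]#[N:4]` turns into the product `CC(C)(C)O/[CH:5]=[CH:6]\[CH2:9][N:4]=[C:7]=[O:1]`. Both are single molecules made of the same atoms, so nothing enters or leaves in this step, and neither carries a formal charge. In the reactant, C5 is a stereogenic carbon with four different substituents: one hydrogen, a tert-butoxy group, the vinyl group made up of C6 and C9, and O1. O1 links C5 to C7, and C7 is joined to N4 by a triple bond, so a cyano group sits on O1. N4 is the end atom of this cyano group, and C9 is the methylene end of the vinyl group. In the reactant, these two atoms are connected through the chain of C7, O1, C5 and C6. At the transition state, the reacting atoms O1, C5, C6, C9, N4 and C7 form a ring of six atoms. Four bonds change order in the same step: C5-C6 rises to a double bond, C6-C9 drops to a single bond, N4-C7 drops to a double bond, and C7-O1 rises to a double bond. The tert-butoxy group stays on C5, which keeps its hydrogen and is no longer stereogenic. C6 also carries one hydrogen, and the tert-butoxy oxygen and C9 stand on the same side of the double bond between C5 and C6. C9 remains a methylene carbon, now bound to C6 and N4. N4, C7 and O1 make up an isocyanate group, with C7 doubly bound to both neighbours and O1 at the end. The product thus carries the tert-butoxy group and the isocyanate group at the two ends of the three-carbon chain C5, C6, C9.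

As drawn, this reaction is a [3,3]-sigmatropic rearrangement of an allylic cyanate or thiocyanate to an isocyanate or isothiocyanate; a card of that class is counted over 48 such reactions that we have computed ourselves, each with a path that joins its two ends; all of them are computed here along the path that forms the new stereogenic double bond in the (Z) form, and start from an allyl cyanate or allyl thiocyanate. A barrier counts from the minimum at the reactant end of the path; all energies are electronic, at ωB97M-V/def2-TZVP//B3LYP-D3(BJ)/def2-SVP in the gas phase. On the card the middle eight tenths of the barriers run from 14.2 kcal/mol to 19.8 kcal/mol, around a median of 17.6 kcal/mol. How far such an estimate carries, the members show: left out in turn and given the median of the others, they are missed by 2.0 kcal/mol on the mean; for 67% of them the estimate lies within two kcal/mol. Left out in its turn, this reaction is given 17.6 kcal/mol. The barrier from the calculation itself is 12.7 kcal/mol. This barrier lies under the lower end of the span in which eight of ten of the card's barriers lie. The estimate came out 4.9 kcal/mol too high, a miss larger than the card's mean error of 2.0 kcal/mol. At the saddle point, N4-C9 measures 2.40 Å to 2.65 Å in eight of ten of the card's reactions, 2.56 Å by the card's estimate and 2.66 Å in the calculation; O1-C5 measures 1.97 Å to 2.13 Å in eight of ten of the card's reactions, 2.04 Å by the card's estimate and 2.15 Å in the calculation. The saddle point is central, judged by how far the bond changes have come.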